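Look at `C[C:6](=O)[CH2:8]/[N:1]=[CH:4]\C>>C[C:6](=O)[C@@H:4](C)[N:1]=[CH2:8]` and you have the job: make C6-C4, break C8-C6. This step is classed by the bonds that change in it: a carbon-carbon bond forms, a carbon-carbon bond breaks, a carbon-nitrogen single bond becomes a double bond and a carbon-nitrogen double bond becomes a single bond; the other members are steps that start from one molecule, taken from two public data sets and computed anew, that share this pattern. Membership goes by the changing bonds and by which of them share an atom, not by what else the molecule bears; the largest member has 10 non-hydrogen atoms.

What are you starting from? The reactant is one open-chain molecule that holds an imine and a ketone. Take the imine end: C4 carries a methyl group and a hydrogen, and it stands double-bonded to N1. N1 bears no hydrogen and holds a single bond to C8, a methylene carbon with two hydrogens. C8 is joined to C6, the carbonyl carbon of the ketone. What else sits at C6? A methyl group and the carbonyl oxygen, and you can call the three together an acetyl group. Every atom is drawn without a formal charge.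

Which carbon changes its partner? C6: it is bonded to C8 in the reactant and to C4 in the product. And the nitrogen? C8-N1 rises to a double bond, and C4-N1 drops to a single bond. What is new in the product? C8 is now a terminal methylene on the imine, and C4 is a stereocentre, drawn in one configuration, that bears a hydrogen, a methyl group, the acetyl group and N1. How do the reacting atoms stand at the saddle point? C4, N1, C8 and C6 form a ring of four atoms.

The two barriers are taken from the minimum at the reactant end of the path; one level serves throughout, B3LYP-D3(BJ)/def2-SVP in the gas phase, for geometries and harmonic frequencies too; in this class one molecule passes through the saddle point. A barrier with zero-point energy is the electronic barrier plus the change in the energy that vibrations retain at absolute zero. -2.1 kcal/mol: that is the correction of this step, whose barrier is 68.2 kcal/mol in electronic energy and 66.1 kcal/mol with zero-point energy. Over 139 counted steps of the class: a median correction of -2.6 kcal/mol, -3.7 kcal/mol to -1.7 kcal/mol for four in five; this step's correction lies inside that range. A margin of 1.1 kcal/mol around the electronic barrier less 2.6 kcal/mol took in at least four in five of these steps: keep it for a further step. Here: 65.6 kcal/mol with the median correction, 66.1 kcal/mol by the calculation: 0.5 kcal/mol apart, inside the margin.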